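How far does the barrier of this step differ from one level of theory to another?

Start with the structures as drawn: `CCC/[CH:1]=[S+:2]/[O-:6].CC(=O)[C:4]#[CH:5]>>CCC[C@@H:1]1[S:2][O:6][CH:5]=[C:4]1C(C)=O`. On the left, C1 carries a propyl chain and one hydrogen and is double-bonded to S2, which bears a formal positive charge. S2 is joined to O6, which bears a formal negative charge. In the alkyne, C4 carries the acetyl group and C5 carries only a hydrogen. On the right, C1-C4 and O6-C5 are new bonds, C1-S2 drops to a single bond and C4-C5 drops to a double bond. The product as drawn is a five-membered ring of C1, S2, O6, C5 and C4, with the propyl chain still on C1 and the acetyl group still on C4. As drawn, from left to right, this step is a 1,3-dipolar cycloaddition of a sulfine (a thiocarbonyl oxide) to an alkyne. At the saddle point, the reacting atoms form a ring of five atoms.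

The saddle point and the minima on both sides were optimised at B3LYP-D3(BJ)/def2-SVP, and each other level here is a single point on those geometries. What does each of those levels do to the barrier, and how high is the barrier at each? For the numbers that answer this, energies are given in electronic energy at B3LYP-D3(BJ)/def2-SVP in the gas phase, unless something else is named, and a barrier is counted from the separated molecules.

Take first the level that keeps the functional and swaps the basis set. The calculation finds that, set against B3LYP-D3(BJ)/def2-SVP, B3LYP-D3(BJ)/6-31G(d)//B3LYP-D3(BJ)/def2-SVP moves the barrier, counted from the separated molecules, by 0.3 kcal/mol, which counts as about the same, both in electronic energy in the gas phase. Now take the level that keeps the basis set and swaps the functional. On the same geometries, set against B3LYP-D3(BJ)/def2-SVP, PBE0-D3(BJ)/def2-SVP//B3LYP-D3(BJ)/def2-SVP moves the barrier, counted from the separated molecules, by 0.8 kcal/mol, which counts as about the same, both in electronic energy in the gas phase.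

And the barriers themselves? Keeping the structures of the saddle point and of the minima on both sides as B3LYP-D3(BJ)/def2-SVP gave them, the barrier in electronic energy above the separated molecules in the gas phase is 4.3 kcal/mol at B3LYP-D3(BJ)/def2-SVP, 4.6 kcal/mol at B3LYP-D3(BJ)/6-31G(d) and 3.5 kcal/mol at PBE0-D3(BJ)/def2-SVP.

What about the two ends of the step, the separate reactants and the relaxed product? In the same order of levels, the step comes with a -73.9 kcal/mol reaction energy in electronic energy between the separate, relaxed molecules of the two sides at B3LYP-D3(BJ)/def2-SVP in the gas phase. Next stands a -71.9 kcal/mol reaction energy in electronic energy between the separate, relaxed molecules of the two sides at B3LYP-D3(BJ)/6-31G(d)//B3LYP-D3(BJ)/def2-SVP in the gas phase. Last stands a -81.3 kcal/mol reaction energy in electronic energy between the separate, relaxed molecules of the two sides at PBE0-D3(BJ)/def2-SVP//B3LYP-D3(BJ)/def2-SVP in the gas phase. Outside that comparison, ωB97M-V/def2-TZVP, which benchmarks usually find more accurate, gives this step a barrier of 15.4 kcal/mol and a reaction energy of -59.8 kcal/mol on the same geometries.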